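`O=C[C:5]1(C=O)[O:1][CH2:6]1`

Three bonds carry the drawn change in this case: C5-H6 forms, while C6-H6 and C5-C6 break. The starting compound, `O=C[C:5]1(C=O)[O:1][CH2:6]1`, is a three-membered ring made of C5, O1 and C6. C5 bears two formyl groups, and C6 is the methylene carbon that holds H6. In the product, `O=C[CH:5](C=O)[O+:1]=[CH-:6]`, the ring is open. The former H6 now sits on C5, O1 still links C5 to C6, and the drawing places a positive formal charge on O1 and a negative one on C6. The drawn bond between C6 and O1 is single in the reactant and double in the product. The migration takes the hydrogen from one carbon to its direct neighbour, and the very bond that joins these two carbons is given up in the same step.

Several questions remain open once the structures have been read. How high is the energy at successive places on the way from ring to open chain? Where in the stretch of bond changes does the transition state lie? Do the three bonds change in one stage or in several? How far apart are C5 and C6 when H6 stands between its two carbon partners?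

Two conventions are needed for what comes next. For the energies, the level is B3LYP-D3(BJ)/def2-SVP in the gas phase and the energies are given in electronic energy, unless something else is named; a barrier is counted from the minimum at the reactant end of the path. For the bonds, by bond order is meant the Wiberg bond order in the IAO basis.

The path is followed from the reactant end, and the place to look is the triangle of C5, C6 and H6, in particular the distance from H6 to the carbon that is to receive it. In the computed path, at 25% of the stretch of the path in which the bonds change the electronic energy at B3LYP-D3(BJ)/def2-SVP in the gas phase is 47.3 kcal/mol above the minimum at the reactant end of the path, with C5-H6 at 1.82 Å (bond order 0.03), C6-H6 at 1.12 Å (0.88), C5-C6 at 1.79 Å (0.71).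

The next thing to look at is the position of H6 between its two carbons near the top of the profile, along with the separation of C5 and C6 there. The optimised path shows that at 73% of that stretch the energy is 84.5 kcal/mol, with C5-H6 at 1.16 Å (bond order 0.73), C6-H6 at 1.74 Å (0.14), C5-C6 at 1.93 Å (0.27).

As for the location of the saddle point, the transition state lies at 71% of the stretch of the path in which the bonds change. On the matter of its character, judged by how far the bond changes have come, the transition state is late. For the two bonds to the migrating hydrogen, at the transition state, C6-H6 and C5-H6 are about equally far along. Regarding the course of the whole event, along the path the bonds change in one stage.

What is shown for this case is a single gas-phase path with its own energy profile; a second treatment of the energy is available only for the barrier itself. The profile just followed corresponds to a barrier in electronic energy above the minimum at the reactant end of the path at B3LYP-D3(BJ)/def2-SVP in the gas phase that comes to 84.5 kcal/mol. Re-evaluating the energy on the same geometries leads to a barrier in electronic energy above the minimum at the reactant end of the path at ωB97M-V/def2-TZVP//B3LYP-D3(BJ)/def2-SVP in the gas phase that comes to 82.9 kcal/mol.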